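Which bonds have to be made and broken in `[CH2:4]=[N+:2]=[N-:1].CC[C:9]#[C:5]C(=O)OC>>CC[C:9]1=[C:5](C(=O)OC)[N:1]=[N:2][CH2:4]1`? As drawn, from left to right, this step is a 1,3-dipolar cycloaddition of a diazo compound to an alkyne.

What are the two molecules? One, `[CH2:4]=[N+:2]=[N-:1]`, is diazomethane, a chain of C4, N2 and N1 with a formal positive charge on N2 and a formal negative charge on N1. The other, `CC[C:9]#[C:5]C(=O)OC`, is an alkyne whose triple bond joins C9 and C5.

What sits at the reacting atoms? C4 carries two hydrogens, and N1 is the terminal nitrogen, bonded to N2 alone. C9 bears an ethyl group, and C5 bears the methyl ester group.

Which bonds are new? C4-C9 forms between the methylene end of the diazo compound and the ethyl-bearing alkyne carbon. N1-C5 forms between the terminal nitrogen and the ester-bearing carbon.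

What becomes of the bonds already there? As drawn, none of them breaks outright. C4-N2 drops to a single bond, and C9-C5 drops to a double bond.

What does the drawing end with? The product `CC[C:9]1=[C:5](C(=O)OC)[N:1]=[N:2][CH2:4]1` is a neutral ring, and in it C4 is a methylene group between N2 and C9.

Every barrier here is an electronic energy at B3LYP-D3(BJ)/def2-SVP; as its zero a barrier has the separated molecules; the geometries are those optimised in the gas phase, and a solvent model enters by single-point energies on them. This step has a barrier of 10.5 kcal/mol in the gas phase and one of 10.1 kcal/mol in a conductor-like polarizable continuum model of toluene; the shift with the change of medium is -0.4 kcal/mol. Looking at all 739 counted steps of this class, a median shift of +1.0 kcal/mol is found, and a span of +0.1 kcal/mol to +1.7 kcal/mol for eight of ten; this step belongs to those counted and lies below that span. Turning to a further step of this class, add 1.0 kcal/mol to its barrier in the gas phase to estimate the one in the conductor-like model of toluene, the margin being 0.9 kcal/mol, the span's greatest distance from the median; no error of a continuum model is in that margin, only the spread of the shift; the margin of this class is larger than half of its median shift (0.9 kcal/mol against 1.0 kcal/mol): in eight of ten counted steps the barrier shifts the same way, by +0.1 kcal/mol at one end and +1.7 kcal/mol at the other, so the class gives the direction and not the size. With this step's own numbers the rule reads 10.5 kcal/mol plus 1.0 kcal/mol, or 11.5 kcal/mol; the barrier computed in the conductor-like model of toluene is 10.1 kcal/mol, a distance of 1.4 kcal/mol, outside the margin; had nothing been added, only 0.4 kcal/mol would lie between the two: this step is served better without the rule.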